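`c1ccc(/[CH:5]=[CH:4]/[CH2:2][N:3]=[N+:6]=[N-:7])cc1>>c1ccc([C@H:5]([N:7]=[N+:6]=[N-:3])[CH:4]=[CH2:2])cc1`

`CC(C)(C)/[CH:5]=[CH:4]/[CH2:2][N:3]=[N+:6]=[N-:7]>>CC(C)(C)[C@@H:5]([CH:4]=[CH2:2])[N:7]=[N+:6]=[N-:3]`

The two reactions drawn here belong to one class: read from left to right, each is a [3,3]-sigmatropic shift of an allylic azide (Winstein rearrangement).

The same six labelled atoms carry the change in the phenyl member and in the tert-butyl member: the nitrogens N3, N6 and N7 of the azide group and the carbons C2, C4 and C5 of the allyl unit. In each reactant, C2 is a methylene carbon bonded to N3, while C4 and C5 each bear one hydrogen and share the carbon-carbon double bond. N7 is the terminal nitrogen of the azide group and carries the formal negative charge. The bond N7-C5 forms and the bond N3-C2 breaks. C2-C4 rises to a double bond, and C4-C5 drops to a single bond. The one group that is changed sits directly on C5, an atom that gains a bond: the phenyl member has a phenyl ring there, and the tert-butyl member has a quaternary carbon bearing three methyl groups. Each product is again an allylic azide, now with a terminal vinyl group made up of C4 and C2. C5 is a stereocentre bearing hydrogen, N7, C4 and the changed group, and N3 is the terminal nitrogen with the formal negative charge.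

Which barrier is the lower is said only for gaps over 1.0 kcal/mol; the geometries come from B3LYP-D3(BJ)/def2-SVP for both kinds of energy, the harmonic frequencies from the same level; the level and the medium stay the same throughout: B3LYP-D3(BJ)/def2-SVP, in the gas phase; the two barriers have one kind of zero: the reactant at its lowest located minimum; the free energies are for 298.15 K, each molecule taken as an ideal gas at 1 atm.

For the phenyl member the barrier in electronic energy is 25.2 kcal/mol, for the tert-butyl member it is 23.5 kcal/mol; the tert-butyl member's is the lower by 1.7 kcal/mol.

The phenyl member comes to a barrier of 25.2 kcal/mol in free energy, the tert-butyl member to one of 24.1 kcal/mol; the gap is 1.1 kcal/mol, and the lower barrier is the tert-butyl member's.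

The phenyl member's barrier moves by 0.0 kcal/mol from electronic energy to free energy, the tert-butyl member's by +0.6 kcal/mol; taken as the tert-butyl member's barrier less the phenyl member's, the gap is -1.7 kcal/mol in electronic energy and -1.1 kcal/mol in free energy, a move of 0.6 kcal/mol.

Taking the counted pairs of the class together, 106 pairs of 82 reactions, 0.1 kcal/mol is the median size of a barrier's move and 0.3 kcal/mol that of a gap's; eight of ten gaps move by 0.6 kcal/mol or less; the order that is called in electronic energy, in 92 pairs, stands in free energy in 87, is turned round in none and is too close to call in 5; this pair is one of those counted.

Turning to a further pair of the class, the gap in free energy is usually found within 0.6 kcal/mol of the gap in electronic energy; the barriers themselves move no further in this class: 0.1 kcal/mol in the median against 0.3 kcal/mol; none of these numbers says how accurate the harmonic treatment is.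

For this pair the gap's move is 0.6 kcal/mol: within the 0.6 kcal/mol of eight in ten; the pair's order holds: the tert-butyl member has the lower barrier in electronic energy and in free energy.

How often such an estimate holds was counted on some computed cases of the class; for further cases it may hold less often.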